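`C=[CH:1][O:4][C:9](O)(O)[OH:5]`

Before trusting any barrier, ask which atoms it belongs to. At the saddle point the reacting atoms form a ring of six: C1, H1, H5, O5, C9 and O4. The starting molecule is `C=[CH:1][O:4][C:9](O)(O)[OH:5]`, a vinyl group joined through O4 to a carbon, C9, that carries three hydroxyl groups. Around the ring the drawn structures demand the following. C1-H1 breaks and O5-H5 breaks, and the two freed hydrogens join as H5-H1 forms. C9-O4 breaks, which separates the two heavy fragments. C1-O4 rises to a double bond and C9-O5 rises to a double bond. What leaves is `O=C(O)O`, `C=C=O` and `[H][H]`.

Three bonds break and one forms in a single step, so the first thing to know is the height of the climb. A height means nothing until its conventions are fixed: energies are given in electronic energy at B3LYP-D3(BJ)/def2-SVP in the gas phase, unless something else is named, and a barrier is counted from the minimum at the reactant end of the path. The saddle point and the minima on both sides were optimised at B3LYP-D3(BJ)/def2-SVP, and each other level is a single point on those structures. How high is the barrier at the geometry's own level, and what do the other two levels make of the same set of structures? Here is what the calculation finds: keeping the structures of the saddle point and of the minima on both sides as B3LYP-D3(BJ)/def2-SVP gave them, the barrier in electronic energy above the minimum at the reactant end of the path in the gas phase is 49.4 kcal/mol at B3LYP-D3(BJ)/def2-SVP, 59.7 kcal/mol at M06-2X/def2-TZVP and 56.9 kcal/mol at ωB97M-V/def2-TZVP.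

A sceptic then asks where the path ends. What does the split into three molecules cost or return between the two end minima? The geometry's own level yields an 8.5 kcal/mol reaction energy in electronic energy between the minima at the two ends of the path at B3LYP-D3(BJ)/def2-SVP in the gas phase. The second level in the same order has a 14.1 kcal/mol reaction energy in electronic energy between the minima at the two ends of the path at M06-2X/def2-TZVP//B3LYP-D3(BJ)/def2-SVP in the gas phase. The third level comes out with a 12.1 kcal/mol reaction energy in electronic energy between the minima at the two ends of the path at ωB97M-V/def2-TZVP//B3LYP-D3(BJ)/def2-SVP in the gas phase.

What remains is the distance of each single-point barrier from the value of the geometry's own level. For the second level, set against B3LYP-D3(BJ)/def2-SVP, M06-2X/def2-TZVP//B3LYP-D3(BJ)/def2-SVP raises the barrier, counted from the minimum at the reactant end of the path, by 10.3 kcal/mol, both in electronic energy in the gas phase. For the third, set against B3LYP-D3(BJ)/def2-SVP, ωB97M-V/def2-TZVP//B3LYP-D3(BJ)/def2-SVP raises the barrier, counted from the minimum at the reactant end of the path, by 7.5 kcal/mol, both in electronic energy in the gas phase.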